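Two bonds have to be made in `COCc1cccc([C:3]#[N+:7][S-:6])c1.C[CH:2]=[CH2:5]>>COCc1cccc([C:3]2=[N:7][S:6][C@H:2](C)[CH2:5]2)c1`: C3-C5 and S6-C2. None has to be broken outright. As drawn, from left to right, this step is a 1,3-dipolar cycloaddition of a nitrile sulfide to an alkene.

Reading the left side, the aryl ring carries a methoxymethyl group and, on C3, the three-atom unit that does the work. C3 is triple-bonded to N7, N7 bears the formal plus charge and S6 the formal minus charge. In the alkene, C2 carries the methyl group and C5 is the methylene end. C3 meets that methylene end, and S6 meets the carbon with the methyl group. C5-C2 drops to a single bond. C3-N7 is drawn triple on the left and double on the right. The new ring has five atoms: C3, N7, S6, C2 and C5.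

As somebody deciding whether to trust a computed barrier, I have two plain questions. How high is the hill for this one step? And how far does that figure differ from one level to another? The saddle point and the minima on both sides were optimised at B3LYP-D3(BJ)/def2-SVP in the gas phase, and each other level here is a single point on those structures. What follows is electronic energy at B3LYP-D3(BJ)/def2-SVP in the gas phase wherever nothing else is named, with each barrier counted from the separated molecules.

Take the shifts ahead of the barriers, starting with the two levels that keep the basis set of the optimisation. Going from B3LYP-D3(BJ)/def2-SVP to B3LYP/def2-SVP//B3LYP-D3(BJ)/def2-SVP, in electronic energy in the gas phase, raises the barrier, counted from the separated molecules, by 7.8 kcal/mol. On that basis set again, going from B3LYP-D3(BJ)/def2-SVP to PBE0-D3(BJ)/def2-SVP//B3LYP-D3(BJ)/def2-SVP, in electronic energy in the gas phase, moves the barrier, counted from the separated molecules, by 0.6 kcal/mol, which counts as about the same. The next level swaps the basis set and keeps the rest of the method's name. For this saddle point, going from B3LYP-D3(BJ)/def2-SVP to B3LYP-D3(BJ)/6-31G(d)//B3LYP-D3(BJ)/def2-SVP, in electronic energy in the gas phase, moves the barrier, counted from the separated molecules, by 0.1 kcal/mol, which counts as about the same. The last level swaps both parts of the name. For the same saddle point, going from B3LYP-D3(BJ)/def2-SVP to M06-2X/def2-TZVP//B3LYP-D3(BJ)/def2-SVP, in electronic energy in the gas phase, raises the barrier, counted from the separated molecules, by 5.9 kcal/mol.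

What, then, are the barriers themselves? Reaching the saddle point costs a barrier of 5.0 kcal/mol in electronic energy above the separated molecules at B3LYP-D3(BJ)/def2-SVP in the gas phase. Those same coordinates, taken through the next single point, carry a barrier of 12.8 kcal/mol in electronic energy above the separated molecules at B3LYP/def2-SVP//B3LYP-D3(BJ)/def2-SVP in the gas phase. The calculation then puts a barrier of 4.4 kcal/mol in electronic energy above the separated molecules at PBE0-D3(BJ)/def2-SVP//B3LYP-D3(BJ)/def2-SVP in the gas phase on that structure. With the basis set swapped, the figure is a barrier of 5.1 kcal/mol in electronic energy above the separated molecules at B3LYP-D3(BJ)/6-31G(d)//B3LYP-D3(BJ)/def2-SVP in the gas phase. The last single point comes out with a barrier of 10.9 kcal/mol in electronic energy above the separated molecules at M06-2X/def2-TZVP//B3LYP-D3(BJ)/def2-SVP in the gas phase.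

Now the other end of the step: what does the finished ring `COCc1cccc(C2=NS[C@H](C)C2)c1` come to, set against the two starting molecules? Closing the ring comes with a reaction energy of -45.3 kcal/mol in electronic energy between the separate, relaxed molecules of the two sides at B3LYP-D3(BJ)/def2-SVP in the gas phase. The single points on the same minima start with a reaction energy of -36.9 kcal/mol in electronic energy between the separate, relaxed molecules of the two sides at B3LYP/def2-SVP//B3LYP-D3(BJ)/def2-SVP in the gas phase, and next comes a reaction energy of -54.6 kcal/mol in electronic energy between the separate, relaxed molecules of the two sides at PBE0-D3(BJ)/def2-SVP//B3LYP-D3(BJ)/def2-SVP in the gas phase. The remaining two levels give a reaction energy of -46.0 kcal/mol in electronic energy between the separate, relaxed molecules of the two sides at B3LYP-D3(BJ)/6-31G(d)//B3LYP-D3(BJ)/def2-SVP in the gas phase and a reaction energy of -46.8 kcal/mol in electronic energy between the separate, relaxed molecules of the two sides at M06-2X/def2-TZVP//B3LYP-D3(BJ)/def2-SVP in the gas phase.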